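The question is which bonds change in the step `O=[S:5]1(=O)[CH2:2][CH:9]=[C:3](c2ccccc2Cl)[CH2:1]1>>O=[S:5]=O.Clc1ccccc1[C:3]([CH:9]=[CH2:2])=[CH2:1]` and how high its barrier is.

The reactant `O=[S:5]1(=O)[CH2:2][CH:9]=[C:3](c2ccccc2Cl)[CH2:1]1` is a five-membered ring of one sulfur and four carbons. S5 bears two oxygens and is bonded to two methylene groups, C1 and C2. C2 is joined to C9, a ring carbon with one hydrogen, and C9 is doubly bonded to C3. C3 carries the ortho-chlorophenyl group and closes the ring through C1. So the two methylene ends differ as drawn: C1 stands next to the carbon with the aryl group, C2 next to the carbon with the hydrogen.

The right-hand side of the arrow gives the bookkeeping. Sulfur stands in `O=[S:5]=O` with its two oxygens and with no carbon attached. So C1-S5 breaks and C2-S5 breaks, and the ring opens. The four carbons remain as one open chain in the diene `[CH2:2]=[CH:9][C:3](=[CH2:1])c1ccccc1Cl`, with the aryl group on an inner carbon of that chain. The double bond of the ring stood between C9 and C3, and in the chain C9-C3 drops to a single bond. C2-C9 rises to a double bond, and C3-C1 rises to a double bond. The double bond of the ring thus gives way to two double bonds at the ends of the chain. The aryl group and its chlorine stay on C3 on both sides of the arrow, and neither side carries a formal charge. The path of this step runs through one saddle point between the ring and the products.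

No structure was relaxed in a solvent: each number there rests on single points at the gas-phase geometries and is set against the gas phase; energies are electronic, at B3LYP-D3(BJ)/def2-SVP, the barrier counted from the minimum at the reactant end of the path; 0.5 kcal/mol or less counts as about the same. The calculation finds a barrier of 19.3 kcal/mol in the gas phase. In acetonitrile the conductor-like model raises the barrier by 1.5 kcal/mol and SMD raises it by 1.5 kcal/mol. In toluene the conductor-like model raises the barrier by 0.9 kcal/mol and SMD raises it by 0.9 kcal/mol. Of the two solvents in the conductor-like model, acetonitrile gives the higher barrier, by 0.6 kcal/mol. Charges are IAO charges. The labelled atoms are S5, the methylene carbons C1 and C2, and the ring carbons C3 and C9: at these atoms C1-S5 breaks, C2-S5 breaks, C2-C9 rises to a double bond, C3-C1 rises to a double bond, and C9-C3 drops to a single bond. Signs aside, the labelled atoms bear 0.62 e less charge at the transition state than at the reactant end of the path. Of every 100 steps computed alike whose labelled atoms bear over 0.10 e less charge, signs aside, at the transition state, acetonitrile in the conductor-like model lowers the barrier in 31, leaves it about the same in 36 and raises it in 33: this step is one of the 33 with the higher barrier; in SMD acetonitrile raises this step's barrier. B3LYP-D3(BJ)/def2-SVP puts this step's gas-phase barrier too low: on the same geometries ωB97M-V/def2-TZVP gives 33.4 kcal/mol.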